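`C[C+]([CH:7]=[CH2:5])[C:8](c1ccccc1)=[CH2:4]`

One bond has to be made, C5-C4, and none is drawn as breaking outright; here is the drawing on our board: `C[C+]([CH:7]=[CH2:5])[C:8](c1ccccc1)=[CH2:4]>>CC1=[C:8](c2ccccc2)[CH2:4][CH2:5][CH+:7]1`. As drawn, from left to right, this step is a 4 pi electrocyclic ring closure of a pentadienyl cation.

Let us read the left side slowly. The positive charge is drawn on a central carbon that carries a methyl group. One arm of that carbon is C7, which bears one hydrogen and is double-bonded to the methylene end C5. The other arm is C8, which bears the phenyl group and is double-bonded to the methylene end C4. Neither end carries a substituent. Now the right side. C5-C7 drops to a single bond. C8-C4 drops to a single bond. The central carbon is now double-bonded to C8, and the positive charge is drawn on C7. The product as drawn contains a new five-membered ring.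

That leaves us with several questions. How long is the new contact between the two methylene ends at the transition state? How much double-bond character remains in the two drawn double bonds there? Does either end take up charge on the way? And how high is the barrier, and where does the step end?

We fix our terms here: the charges are IAO charges and the bond orders are of Wiberg's kind, in the IAO basis, at B3LYP-D3(BJ)/def2-SVP. The optimised structure has C5-C4 measuring 2.42 Å at the transition state, to be set beside C5-C4 measuring 1.53 Å at the product end of the path. For the new bond we read C5-C4 with a bond order of 0.30 at the transition state. C5-C4 has made 23% of its change in bond order. The two bonds drawn double on the left appear as C5-C7 with a bond order of 1.52 and C8-C4 with a bond order of 1.46. This structure is a saddle point with a single imaginary frequency of 278i cm-1. Where on the path does it lie? The transition state is early, and the path runs in one stage.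

Next, the charge at the two ends. The calculation sets a charge of -0.13 e on C5 at the reactant end of the path beside a charge of -0.15 e on C5 at the transition state. For the other end we read a charge of -0.16 e on C4 at the reactant end of the path next to a charge of -0.17 e on C4 at the transition state.

Now we need energies. What follows is free energy (low modes after Grimme, 1 M) at M06-2X/def2-TZVP on geometries from B3LYP-D3(BJ)/def2-SVP in the gas phase wherever nothing else is named, with each barrier counted from the minimum at the reactant end of the path. How high is the climb, and how does it look across methods? In the calculation, with the saddle point and the minima on both sides kept as optimised at B3LYP-D3(BJ)/def2-SVP, the barrier in free energy (low modes after Grimme, 1 M) above the minimum at the reactant end of the path in the gas phase comes to 3.9 kcal/mol at B3LYP-D3(BJ)/def2-SVP, 5.1 kcal/mol at M06-2X/6-311+G(d,p), 3.0 kcal/mol at PBE0-D3(BJ)/def2-SVP, 4.3 kcal/mol at ωB97M-V/def2-TZVP and 4.9 kcal/mol at M06-2X/def2-TZVP. Does a continuum medium around the cation change the height? Going from the gas phase to the SMD (solvation model based on density) continuum model of acetonitrile at B3LYP-D3(BJ)/def2-SVP, in electronic energy, moves the barrier, counted from the reactant at its lowest located minimum, by 0.0 kcal/mol, which counts as about the same. Going from the gas phase to the SMD (solvation model based on density) continuum model of toluene at B3LYP-D3(BJ)/def2-SVP, in electronic energy, moves the barrier, counted from the reactant at its lowest located minimum, by 0.3 kcal/mol, which counts as about the same.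

That leaves the end of the step. The step closes with a reaction energy in free energy (low modes after Grimme, 1 M) between the minima at the two ends of the path at M06-2X/def2-TZVP//B3LYP-D3(BJ)/def2-SVP in the gas phase that comes to -31.5 kcal/mol.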